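Bonds to make and break in `COC(=O)c1ccc([SiH2:1][C:3](C)=[O:9])cc1>>COC(=O)c1ccc([SiH2:1][O:9][C:3]C)cc1`: Si1-O9 forms and Si1-C3 breaks, as silicon passes from C3 onto the oxygen attached to that same carbon, and C3-O9 drops to a single bond. The starting molecule is a neutral silane with an acetyl group on silicon. Si1 carries two hydrogens, a benzene ring and the acetyl carbon C3. C3 bears a methyl group and is double-bonded to O9, which has no other partner. The reacting atoms form a chain of three, with C3 between Si1 and O9. The benzene ring has two substituents: silicon on one ring carbon and a methyl ester on the ring carbon para to it. What is new in the product is the link from silicon through O9 to C3. Si1 now bears O9 in the place of C3, O9 has two single bonds, and C3 is a carbene carbon with two bonds, one to O9 and one to its methyl group.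

A card (the numbers of one class's reactions, counted together) of this reaction's class rests on 48 reactions that we have computed ourselves; each is, as drawn, a 1,2-shift of silicon from carbon to oxygen in an acylsilane; these reactions all start from an acylsilane with three hydrogens or three methyl groups on silicon, or an acetylsilane with two hydrogens and a carbon group on silicon. A barrier counts from the minimum at the reactant end of the path; all energies are electronic, at ωB97M-V/def2-TZVP//B3LYP-D3(BJ)/def2-SVP in the gas phase. The card's median barrier is 29.3 kcal/mol, and eight of ten of its barriers lie between 27.7 kcal/mol and 30.5 kcal/mol. With each member left out in turn, the median of the others misses its barrier by 0.9 kcal/mol on the mean and comes within two kcal/mol for 85% of them. The card's estimate for this reaction, made without it, comes to 29.3 kcal/mol. For this reaction the calculation gives a barrier of 27.1 kcal/mol. Of the card's barriers eight in ten fill a range, and this one lies under its lower end. 2.2 kcal/mol too high: so the estimate came out, a miss larger than the card's mean error of 0.9 kcal/mol. At the saddle point, Si1-O9: between 1.81 Å and 1.89 Å in eight of ten of the card's reactions, 1.84 Å by the card's estimate, 1.81 Å in the calculation; Si1-C3: between 2.04 Å and 2.09 Å in eight of ten of the card's reactions, 2.06 Å by the card's estimate, 2.11 Å in the calculation.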